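How high is the barrier of this step, and which of its several numbers is the one to quote?

Let us begin with the drawing: `CC(C)O[C:9](=[CH2:2])[CH2:8][S:4][C:6]#[N:7]>>CC(C)O[C:9]([CH2:2][N:7]=[C:6]=[S:4])=[CH2:8]`. An isopropoxy group sits on C9, the central carbon of the allyl unit. C9 carries the methylene end C2 through a double bond and the methylene C8 through a single bond. C8 holds the sulfur S4, and S4 carries the cyano group, C6 and N7.

The step drawn here, read from left to right, is a [3,3]-sigmatropic rearrangement of an allylic cyanate or thiocyanate to an isocyanate or isothiocyanate.

Reading the two sides against each other, N7-C2 forms and S4-C8 breaks. C9-C2 drops to a single bond, and C8-C9 rises to a double bond. C6-S4 rises to a double bond, and N7-C6 drops to a double bond. At the transition state the reacting atoms form a ring of six atoms.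

What height should one look for from these structures alone? The forecaster reasoned that the barrier should depend on how well the partly broken S4-C8 and the partly formed N7-C2 are stabilized at once. It argued that the oxygen lone pair on C9 should stabilize positive character on the allylic part, since the thiocyanate end should carry the negative character, but it was probably mistaken about the lone pair, as an allyl cation's charge lies on the end carbons and cannot spread by resonance into a group on the central one. It expected a barrier somewhat below that of a plain allyl thiocyanate. For the two ends of the step, the forecaster reasoned that the alkoxy group on a doubly bonded carbon at both ends should cancel. It concluded that the isothiocyanate arrangement should be the more stable one and that the step should release energy.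

Now for the height: here the level is ωB97M-V/def2-TZVP//B3LYP-D3(BJ)/def2-SVP in the gas phase, energies are told in electronic energy and a barrier is measured from the reactant at its lowest located minimum, save where something else is named. The calculation arrives at a barrier of 30.7 kcal/mol in electronic energy above the reactant at its lowest located minimum at ωB97M-V/def2-TZVP//B3LYP-D3(BJ)/def2-SVP in the gas phase. The blind forecast of 23.0 kcal/mol for the barrier in electronic energy above the reactant at its lowest located minimum at ωB97M-V/def2-TZVP//B3LYP-D3(BJ)/def2-SVP in the gas phase came out 7.7 kcal/mol too low.

From here we walk through the other kinds of energy, one at a time. Zero-point energy is the energy of vibration that a molecule keeps even in its lowest vibrational state. With that term included, the step has a barrier of 30.2 kcal/mol in electronic energy with zero-point energy above the reactant at its lowest located minimum at ωB97M-V/def2-TZVP//B3LYP-D3(BJ)/def2-SVP in the gas phase. Enthalpy comes next, with a barrier of 29.7 kcal/mol in enthalpy above the reactant at its lowest located minimum at ωB97M-V/def2-TZVP//B3LYP-D3(BJ)/def2-SVP in the gas phase. The harmonic treatment of free energy brings a barrier of 31.1 kcal/mol in free energy (harmonic, 1 atm) above the reactant at its lowest located minimum at ωB97M-V/def2-TZVP//B3LYP-D3(BJ)/def2-SVP in the gas phase. With the standard state changed, the same treatment gives a barrier of 31.1 kcal/mol in free energy (harmonic, 1 M) above the reactant at its lowest located minimum at ωB97M-V/def2-TZVP//B3LYP-D3(BJ)/def2-SVP in the gas phase. A different handling of the low modes leads to a barrier of 30.7 kcal/mol in free energy (low modes after Grimme, 1 atm) above the reactant at its lowest located minimum at ωB97M-V/def2-TZVP//B3LYP-D3(BJ)/def2-SVP in the gas phase. Changing the standard state once again, we arrive at a barrier of 30.7 kcal/mol in free energy (low modes after Grimme, 1 M) above the reactant at its lowest located minimum at ωB97M-V/def2-TZVP//B3LYP-D3(BJ)/def2-SVP in the gas phase.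

Last, where does the step lead? The path ends with a reaction energy that comes to 1.0 kcal/mol in electronic energy between the minima at the two ends of the path at ωB97M-V/def2-TZVP//B3LYP-D3(BJ)/def2-SVP in the gas phase. The geometry method reports a reaction energy that comes to -7.4 kcal/mol in electronic energy between the minima at the two ends of the path at B3LYP-D3(BJ)/def2-SVP in the gas phase. The step also has a reaction energy that comes to -5.0 kcal/mol in electronic energy between the reactant and the product, each at its lowest located minimum at ωB97M-V/def2-TZVP//B3LYP-D3(BJ)/def2-SVP in the gas phase. The blind forecast of -8.0 kcal/mol for the reaction energy in electronic energy between the reactant and the product, each at its lowest located minimum at ωB97M-V/def2-TZVP//B3LYP-D3(BJ)/def2-SVP in the gas phase came out 3.0 kcal/mol too low.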